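The forecaster saw the drawn structures, the bonds that change, the level and the medium, and nothing else: no energy, no distance and no number of any kind from the calculation. Partner A is `C[CH2:8][CH:5]=O`, which bears C5 and C8, and partner B is `C/[CH:4]=[CH:2]/O`, which bears C2 and C4. Partner A is a three-carbon aldehyde: C5 is the carbonyl carbon and C8 is the methylene next to it, carrying a methyl group. Partner B carries a hydroxyl group on C2 and a methyl group on C4, and these two carbons share a double bond. In the product C2 bears the hydroxyl group and the aldehyde carbon C5, while C4 bears its methyl group and the ethyl group that C8 heads. So C2-C5 forms, C4-C8 forms, C8-C5 breaks and C2-C4 drops to a single bond. At the transition state the reacting atoms form a ring of four atoms: C2, C4, C8 and C5.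

The forecaster reasoned that cutting a plain carbon-carbon single bond in a cyclic, closed-shell way would be very costly. The forecaster argued that the orbital overlap in such an array would be poor. The forecaster expected the move of the alkyl group from C5 to C4 to be the hard part. The forecaster guessed a figure for the barrier from that cost. For the geometry, the forecaster expected an uneven transition state. C2-C5 should be the contact that has come furthest. C8-C5 should be stretched but still partly bonded. C4-C8 should still be long and only partly formed. The forecaster guessed a distance for each of these last two bonds. The forecaster concluded that such a transition state would sit in the middle of the path.

Now to the calculation. From here on, energies are given in electronic energy at ωB97M-V/def2-TZVP//B3LYP-D3(BJ)/def2-SVP in the gas phase, unless something else is named, and a barrier is counted from the separated molecules. The first thing to settle is how the step runs: the path runs in one stage, through a transition state with a single imaginary frequency of 684i cm-1. The frontier orbitals of the two partners come next, and the gap from the HOMO of partner B to the LUMO of partner A at B3LYP-D3(BJ)/def2-SVP, 5.2 eV, is smaller than the gap from the HOMO of partner A to the LUMO of partner B at B3LYP-D3(BJ)/def2-SVP, 8.0 eV. The bill for reshaping the two partners can be read at the transition state. The 68.6 kcal/mol of electronic energy to distort partner A, the 21.5 kcal/mol of electronic energy to distort partner B and the electronic interaction energy of -23.7 kcal/mol between them add up to the barrier of 66.4 kcal/mol in electronic energy above the separated molecules at B3LYP-D3(BJ)/def2-SVP in the gas phase. For the whole step the calculation arrives at a 70.3 kcal/mol barrier in electronic energy above the separated molecules at ωB97M-V/def2-TZVP//B3LYP-D3(BJ)/def2-SVP in the gas phase. The blind forecast of 70.0 kcal/mol for the barrier in electronic energy above the separated molecules at ωB97M-V/def2-TZVP//B3LYP-D3(BJ)/def2-SVP in the gas phase was 0.3 kcal/mol too low, which counts as a hit.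

Then the bond lengths, starting with the one that breaks. Partner A starts with a C8-C5 distance of 1.51 Å at the reactant end of the path, and the saddle point has a C8-C5 distance of 2.00 Å at the transition state. The forecast of 1.95 Å for C8-C5 was 0.05 Å too short, which counts as a hit. The next bond to look at is the new one between C4 and C8. The product has a C4-C8 distance of 1.54 Å at the product end of the path, and the saddle point has a C4-C8 distance of 2.42 Å at the transition state. The forecast of 2.25 Å for C4-C8 was 0.17 Å too short. The remaining new bond joins C2 and C5. Here the saddle point has a C2-C5 distance of 1.62 Å, and the product has a C2-C5 distance of 1.53 Å at the product end of the path. The motion over the barrier can be shared out among these three bonds. Of the stretching of the three forming and breaking bonds in the imaginary mode, C8-C5 makes up 77%; of the stretching of the three forming and breaking bonds in the imaginary mode, C2-C5 makes up 18%; of the stretching of the three forming and breaking bonds in the imaginary mode, C4-C8 makes up 5%.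

Bond orders are Wiberg bond orders in the IAO basis and charges are IAO charges, at B3LYP-D3(BJ)/def2-SVP. With that settled, the question is how far each bond has come. The transition state has C2-C5 with a bond order of 0.74 at the transition state, C8-C5 with a bond order of 0.52 and C4-C8 with a bond order of 0.24. The drawn double bond between C2 and C4 appears as C2-C4 with a bond order of 1.12. C2-C5 has made 78% of its change in bond order; C8-C5 has made 48% of its change in bond order; C4-C8 has made 24% of its change in bond order. The three forming and breaking bonds have made 50% of their change in bond order on average, with a synchronicity of 0.73 at the transition state. On where the saddle point lies along the path, the blind forecast that the transition state would be central holds: the transition state is central.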